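`Br[c:8]1o[cH:2][cH:6][cH:7]1.C[N:5]=[O:3]>>C[N:5]1[C@@H:2]2O[C@@:8](Br)([CH:7]=[CH:6]2)[O:3]1`

On the way to the transition state, is it the oxygen of the nitroso group whose charge changes most toward negative?

The drawing shows a furan with bromine on one carbon next to the ring oxygen, and nitrosomethane, a methyl group on a nitrogen-oxygen double bond. The two join across the furan carbons that flank the ring oxygen, giving a bicycle with an oxygen bridge. Two bonds form: C2-N5 and C8-O3. In the calculation the reactant end of the path is one complex in which the two partners lie side by side.

Atom by atom, the IAO charge, at B3LYP-D3(BJ)/def2-SVP, in e at the reactant end of the path, then at the transition state, then at the product end: C2 0.02, 0.14, 0.16; C6 -0.20, -0.19, -0.18; C7 -0.21, -0.18, -0.16; C8 0.09, 0.18, 0.32; N5 0.08, 0.01, -0.09; O3 -0.24, -0.39, -0.32.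

O3 is the terminal oxygen of the nitroso group, bonded only to N5 in the starting material, and on the way to the transition state O3 has become more negative by 0.15 e: the largest such shift among the labelled atoms. C2 is the furan carbon that bears hydrogen and sits beside the ring oxygen, opposite the brominated carbon; the largest shift toward positive charge among the labelled atoms on the way to the transition state is C2's: 0.12 e.

Again reactant end, transition state, product end of the path: the Wiberg orders (IAO basis, at B3LYP-D3(BJ)/def2-SVP) of the bonds that change: C2-N5 0.02, 0.73, 0.94; C8-O3 0.01, 0.34, 0.91; C6-C7 1.26, 1.55, 1.87; C2-C6 1.62, 1.09, 0.99; C7-C8 1.58, 1.28, 0.98; N5-O3 1.91, 1.29, 0.94.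

C2-N5 ties the nitroso nitrogen to the hydrogen-bearing furan carbon, C8-O3 ties the nitroso oxygen to the carbon that holds bromine, and at the transition state C2-N5, which forms, has gone through 77% of its change in bond order, the most among the bonds that form or break, and C8-O3, which forms, through 37%, the least. In the mode that belongs to the single imaginary frequency of 299i cm-1 at the transition state, C8-O3 has the largest share of the stretching of the two forming bonds: 78%. Reactant end of the path, transition state, product end: in that order, the sum of the Wiberg orders of the changing bonds that end at one atom: O3 (C8-O3 and N5-O3): 1.92, 1.63, 1.85, the transition state's the lowest of the three; C2 (C2-N5 and C2-C6): 1.64, 1.82, 1.93, the transition state's neither the lowest nor the highest of the three by as much as 0.10.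

The six reacting atoms close a ring at the endo transition state, and for reaching it from furan and nitroso compound the computed result is a barrier of 18.7 kcal/mol in electronic energy above the separated molecules at ωB97M-V/def2-TZVP//B3LYP-D3(BJ)/def2-SVP in the gas phase.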